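`CCC(=O)c1cn[c:3]([N:2]=[N+:7]=[N-:4])[n:8]c1`

In this case the reacting atoms stand at one end of a pyrimidine ring. C3 is the ring carbon that carries the azide group through N2, and N8 is one of the two ring nitrogens bonded to C3. The propanoyl group stands on the ring carbon across the ring from C3, and the two remaining ring positions are carbons that bear hydrogen. The reaction as drawn is `CCC(=O)c1cn[c:3]([N:2]=[N+:7]=[N-:4])[n:8]c1>>CCC(=O)c1cn[c:3]2[n:2][n:7][n:4][n:8]2c1`.

The azide group is a chain of three nitrogens: N2 is bonded to C3, N7 is the central atom with the formal positive charge, and N4 is the terminal atom with the formal negative charge. In the reactant N4 has one neighbour, N7. In the product it has two, N7 and N8. C3 and N8 are bonded on both sides of the arrow, so the one new bond closes a ring of five atoms: C3, N2, N7, N4 and N8. The new ring shares C3 and N8 with the six-membered ring, and N8 now has three neighbours. One bond forms, none breaks, and the product is an isomer of the reactant that bears no formal charges as drawn.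

The other ring nitrogen stands in the same relation to C3 and to the propanoyl group as N8 does, so closure at either nitrogen gives the same connectivity. The propanoyl group keeps all its bonds as drawn. Connectivity names the atoms involved, but it gives no height for the barrier. How high is the saddle point between these two structures?

Energies are electronic, at B3LYP-D3(BJ)/def2-SVP; the barrier is counted from the minimum at the reactant end of the path; each number in a solvent rests on single points at the gas-phase geometries and is set against the gas phase; 0.5 kcal/mol or less counts as about the same. For this ring closure the calculation finds a barrier of 24.6 kcal/mol in the gas phase. In the conductor-like model acetonitrile lowers the barrier by 1.6 kcal/mol and toluene lowers it by 0.8 kcal/mol. In SMD acetonitrile lowers the barrier by 2.6 kcal/mol and toluene lowers it by 1.5 kcal/mol. Between the conductor-like model and SMD the barrier differs most for acetonitrile: by 1.0 kcal/mol, SMD's being the lower. The charges are IAO charges. The labelled atoms are C3, the ring carbon that bears the azide group; N8, the ring nitrogen beside it; and N2, N7 and N4, the azide nitrogens in turn outward from C3; at these atoms N8-N4 forms, and C3-N2 and N7-N4 change in bond order. The labelled atoms bear 0.40 e less charge, whatever its sign, at the transition state than at the reactant end of the path. In every 100 steps computed alike whose labelled atoms bear over 0.10 e less charge, signs aside, at the transition state, acetonitrile in the conductor-like model lowers the barrier in 31, raises it in 33 and leaves it about the same in 36: this step belongs to the 31 with the lower barrier; in SMD acetonitrile lowers this step's barrier.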